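Bonds to sort out in `COC(OC)[C@H:1]1[CH:3]=[N:4][CH2:6]1>>COC(OC)/[CH:1]=[CH:3]\[N:4]=[CH2:6]`: C1-C6 breaks, C1-C3 rises to a double bond, N4-C6 rises to a double bond, and C3-N4 drops to a single bond. As drawn, from left to right, this step is a four-electron ring opening of a 1-azetine. The drawn ring has four members and one double bond. C1 carries the only substituent, a carbon with two methoxy groups on it, and that carbon stays outside the changing bonds. C6 is a methylene end, bonded to N4 and to C1. C3 holds one hydrogen and sits between C1 and N4.

Note for later: the charges are IAO charges and the bond orders are of Wiberg's kind, in the IAO basis, at B3LYP-D3(BJ)/def2-SVP.

Open points. How stretched is C1-C6 at the saddle point? How far have the other three bonds moved by then? Does charge shift between C1 and C6 as the two carbons part? How high is the climb, and where does the step end?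

Start with the stretch. In the calculation it runs from a C1-C6 distance of 1.56 Å at the reactant end of the path to a C1-C6 distance of 2.13 Å at the transition state. The structure at the top of the path has a single imaginary frequency of 668i cm-1.

Now the bond orders. The breaking bond is C1-C6 with a bond order of 0.57 at the transition state. The rest of the ring has C1-C3 with a bond order of 1.32, N4-C6 with a bond order of 1.37 and C3-N4 with a bond order of 1.59. C1-C6 has covered 45% of the way to its product bond order. The saddle point is central, and along the path the bonds change in one stage.

On to the charges. For the carbon with the substituent, the computed structures carry a charge of -0.16 e on C1 at the reactant end of the path, then a charge of -0.20 e on C1 at the transition state. The methylene end carries a charge of -0.12 e on C6 at the reactant end of the path, then a charge of -0.09 e on C6 at the transition state.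

Last come the energies. The level is ωB97M-V/def2-TZVP//B3LYP-D3(BJ)/def2-SVP in the gas phase and the energies are given in electronic energy, unless something else is named; a barrier is counted from the reactant at its lowest located minimum. The climb out of the ring comes out as a barrier in electronic energy above the reactant at its lowest located minimum at ωB97M-V/def2-TZVP//B3LYP-D3(BJ)/def2-SVP in the gas phase that comes to 39.9 kcal/mol. The step ends with a -2.7 kcal/mol reaction energy in electronic energy between the separate, relaxed molecules of the two sides at ωB97M-V/def2-TZVP//B3LYP-D3(BJ)/def2-SVP in the gas phase.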